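Student: How high is the barrier of this step, and how much does that number depend on the level of theory?

Tutor: Start with the bonds that change in `c1cc[c:8]([N+:6]#[C-:5])c(-c2ccoc2)c1>>c1cc[c:8]([C:5]#[N:6])c(-c2ccoc2)c1`: C8-C5 forms and C8-N6 breaks. C8 belongs to a six-membered benzene ring, and the ring carbon next to it carries a five-membered ring with one oxygen atom. No bond of that oxygen ring is on the list of changes. On the left, N6 carries a formal positive charge and C5 a formal negative charge, with a triple bond between them. On the right, the same two atoms are still joined by a triple bond, and both formal charges are gone. As drawn, from left to right, this step is a rearrangement of an isocyanide to a nitrile.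

The saddle point of this step and the minima on both sides were optimised at B3LYP-D3(BJ)/def2-SVP, and every other level is a single point on those geometries. That leaves three questions for us. How high does the saddle point lie above the reactant? What do the other levels give on these geometries? And how far does each of them lie from the level of the geometry?

Energies are given in electronic energy at B3LYP-D3(BJ)/def2-SVP in the gas phase, unless something else is named, and a barrier is counted from the reactant at its lowest located minimum. For this step the calculation finds a barrier in electronic energy above the reactant at its lowest located minimum at B3LYP-D3(BJ)/def2-SVP in the gas phase that comes to 41.2 kcal/mol.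

Take the other basis sets next. A single point with the first of them yields a barrier in electronic energy above the reactant at its lowest located minimum at B3LYP-D3(BJ)/6-31G(d)//B3LYP-D3(BJ)/def2-SVP in the gas phase that comes to 38.0 kcal/mol. The second one yields a barrier in electronic energy above the reactant at its lowest located minimum at B3LYP-D3(BJ)/def2-TZVP//B3LYP-D3(BJ)/def2-SVP in the gas phase that comes to 38.6 kcal/mol. Two other functionals remain, and the first of these shows a barrier in electronic energy above the reactant at its lowest located minimum at PBE0-D3(BJ)/def2-SVP//B3LYP-D3(BJ)/def2-SVP in the gas phase that comes to 40.1 kcal/mol. The last single point shows a barrier in electronic energy above the reactant at its lowest located minimum at ωB97X-D/def2-SVP//B3LYP-D3(BJ)/def2-SVP in the gas phase that comes to 41.1 kcal/mol.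

Now look at the far end of the step, the product measured against the reactant. Here the computed starting value is a -19.5 kcal/mol reaction energy in electronic energy between the separate, relaxed molecules of the two sides at B3LYP-D3(BJ)/def2-SVP in the gas phase. The first of the other basis sets has a -21.5 kcal/mol reaction energy in electronic energy between the separate, relaxed molecules of the two sides at B3LYP-D3(BJ)/6-31G(d)//B3LYP-D3(BJ)/def2-SVP in the gas phase. The second has a -21.2 kcal/mol reaction energy in electronic energy between the separate, relaxed molecules of the two sides at B3LYP-D3(BJ)/def2-TZVP//B3LYP-D3(BJ)/def2-SVP in the gas phase. Next in the same order stands a -20.1 kcal/mol reaction energy in electronic energy between the separate, relaxed molecules of the two sides at PBE0-D3(BJ)/def2-SVP//B3LYP-D3(BJ)/def2-SVP in the gas phase. The list closes with a -19.2 kcal/mol reaction energy in electronic energy between the separate, relaxed molecules of the two sides at ωB97X-D/def2-SVP//B3LYP-D3(BJ)/def2-SVP in the gas phase.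

That brings us back to your second question, so let us go through the barriers once more, level by level. Beginning with the basis sets, in electronic energy in the gas phase, the change from B3LYP-D3(BJ)/def2-SVP to B3LYP-D3(BJ)/6-31G(d)//B3LYP-D3(BJ)/def2-SVP lowers the barrier, counted from the reactant at its lowest located minimum, by 3.2 kcal/mol. For the second basis set, in electronic energy in the gas phase, the change from B3LYP-D3(BJ)/def2-SVP to B3LYP-D3(BJ)/def2-TZVP//B3LYP-D3(BJ)/def2-SVP lowers the barrier, counted from the reactant at its lowest located minimum, by 2.6 kcal/mol. Turning to the other functionals, in electronic energy in the gas phase, the change from B3LYP-D3(BJ)/def2-SVP to PBE0-D3(BJ)/def2-SVP//B3LYP-D3(BJ)/def2-SVP lowers the barrier, counted from the reactant at its lowest located minimum, by 1.1 kcal/mol. Finally, in electronic energy in the gas phase, the change from B3LYP-D3(BJ)/def2-SVP to ωB97X-D/def2-SVP//B3LYP-D3(BJ)/def2-SVP moves the barrier, counted from the reactant at its lowest located minimum, by 0.0 kcal/mol, which counts as about the same.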